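Take the dienophile first, `O=C[C:2](F)=[CH2:7]`: C2 carries a fluorine and a formyl group, and C7 is a plain methylene end. The diene side, here `CO[C:3]([CH:4]=[CH2:9])=[CH2:1]`, has two methylene ends, C1 and C9. The group that varies stands on C3, an inner carbon right next to C1. C4, the other inner carbon, carries a hydrogen and nothing else. Drawn as a whole, the reaction of the methoxy member is `CO[C:3]([CH:4]=[CH2:9])=[CH2:1].O=C[C:2](F)=[CH2:7]>>CO[C:3]1=[CH:4][CH2:9][CH2:7][C@@:2](F)(C=O)[CH2:1]1`.

All seven members share one change of bonds. Two bonds form, C9-C7 and C1-C2, and they close a ring of six carbons: C1, C2, C7, C9, C4 and C3. C3-C1 drops to a single bond, C9-C4 drops to a single bond and C7-C2 drops to a single bond, while C4-C3 rises to a double bond. The varied group ends up on that new ring alkene, with C1 between it and C2.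

Only the group on C3 changes from member to member. Sorted by the atom that joins it to C3, the members fall into four sets. Oxygen makes the link in the methoxy diene and in the acetoxy diene, `[CH2:9]=[CH:4][C:3](=[CH2:1])OC(C)=O`. Carbon makes it in the ethyl diene, `[CH2:9]=[CH:4][C:3](=[CH2:1])CC`, the cyclopropyl diene, `[CH2:9]=[CH:4][C:3](=[CH2:1])C1CC1`, and the trifluoromethyl diene, `[CH2:9]=[CH:4][C:3](=[CH2:1])C(F)(F)F`. Sulfur makes it in the methylsulfonyl diene, `[CH2:9]=[CH:4][C:3](=[CH2:1])S(C)(=O)=O`, and bromine sits directly on C3 in the bromo diene, `C=CC(=C)Br`.

Anyone choosing a diene has two plain questions. How high is the climb for each one? And what else changes from member to member along with that climb?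

What follows is electronic energy at ωB97M-V/def2-TZVP on geometries from B3LYP-D3(BJ)/def2-SVP in the gas phase, with each barrier counted from the separated molecules, wherever nothing else is named. Each member's transition state is the exo one; the endo paths are not compared here. The calculation gives a barrier of 19.1 kcal/mol in electronic energy above the separated molecules at ωB97M-V/def2-TZVP//B3LYP-D3(BJ)/def2-SVP in the gas phase for the methoxy member. Bromo against cyclopropyl pairs a halogen with a carbon link, and the barrier in electronic energy above the separated molecules at ωB97M-V/def2-TZVP//B3LYP-D3(BJ)/def2-SVP in the gas phase for the bromo member, 18.1 kcal/mol, is higher than that for the cyclopropyl member, 17.0 kcal/mol. Acetoxy against ethyl pairs an oxygen link with a carbon link, and the barrier in electronic energy above the separated molecules at ωB97M-V/def2-TZVP//B3LYP-D3(BJ)/def2-SVP in the gas phase for the acetoxy member, 17.4 kcal/mol, and that for the ethyl member, 17.3 kcal/mol, are about the same. Methylsulfonyl against trifluoromethyl pairs a sulfur link with a carbon link, and the barrier in electronic energy above the separated molecules at ωB97M-V/def2-TZVP//B3LYP-D3(BJ)/def2-SVP in the gas phase for the methylsulfonyl member, 15.6 kcal/mol, and that for the trifluoromethyl member, 16.4 kcal/mol, are about the same. Across all seven dienes there is a range of 3.5 kcal/mol between the lowest and the highest value of the barrier in electronic energy above the separated molecules at ωB97M-V/def2-TZVP//B3LYP-D3(BJ)/def2-SVP in the gas phase in the series.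

Now the reaction energies of the seven ring closures. In rising order of the reaction energy in electronic energy between the separate, relaxed molecules of the two sides at ωB97M-V/def2-TZVP//B3LYP-D3(BJ)/def2-SVP in the gas phase: the methylsulfonyl member, -52.6 kcal/mol, and the trifluoromethyl member, -52.4 kcal/mol, and the acetoxy member, -51.6 kcal/mol, about the same; the bromo member, -50.5 kcal/mol, and the cyclopropyl member, -50.5 kcal/mol, and the ethyl member, -50.3 kcal/mol, and the methoxy member, -49.7 kcal/mol, about the same. Does a lower reaction energy go with a lower barrier here?

Among the seven members, in every pair that differs in both, the lower barrier in electronic energy above the separated molecules at ωB97M-V/def2-TZVP//B3LYP-D3(BJ)/def2-SVP in the gas phase goes with the lower reaction energy between the separate, relaxed molecules of the two sides; in four further pairs the barrier differs though the reaction energy does not.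

Now the distances at the transition state. How close have C9 and C7 come in each member? In rising order of the length of C9-C7 at the transition state: the methoxy member, 2.03 Å; the acetoxy member, 2.07 Å, and the bromo member, 2.07 Å, and the ethyl member, 2.07 Å, and the cyclopropyl member, 2.09 Å, and the methylsulfonyl member, 2.09 Å, and the trifluoromethyl member, 2.09 Å, about the same. The partner bond in the methoxy diene stands at its own distance, with C1-C2 at 2.50 Å at the transition state of the methoxy member.

The charges are IAO charges and the bond orders are of Wiberg's kind, in the IAO basis, at B3LYP-D3(BJ)/def2-SVP. How far along is the reaction at the top of the climb? The transition state is early in all seven members, and on average the two forming bonds stand at 36% of their change in bond order at the transition state of the methoxy member. Between the two new bonds of that diene, at the transition state of the methoxy member, C1-C2 is less advanced than C9-C7.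

C1 sits right beside the varied group. Its charge comes next, set by set. For the two oxygen links and the bromine, the calculation finds C1 with a charge of -0.34 e at the transition state of the methoxy member, C1 with a charge of -0.29 e at the transition state of the acetoxy member and C1 with a charge of -0.28 e at the transition state of the bromo member. The carbon links have C1 with a charge of -0.28 e at the transition state of the cyclopropyl member, C1 with a charge of -0.27 e at the transition state of the ethyl member and C1 with a charge of -0.26 e at the transition state of the trifluoromethyl member. The sulfur link has C1 with a charge of -0.25 e at the transition state of the methylsulfonyl member. Does a less negative charge on C1 go with a lower barrier here?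

Among the seven members, in every pair that differs in both, the lower barrier in electronic energy above the separated molecules at ωB97M-V/def2-TZVP//B3LYP-D3(BJ)/def2-SVP in the gas phase goes with the less negative charge on C1 at the transition state; in three further pairs the barrier differs though that charge does not.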